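`CC(=O)[C:6]#[N+:8][O-:1].C/[CH:2]=[CH:4]/C(F)(F)F`

The ring of reacting atoms at the saddle point has five members, C6, N8, O1, C4 and C2, and the reaction as drawn shows where each of them comes from: `CC(=O)[C:6]#[N+:8][O-:1].C/[CH:2]=[CH:4]/C(F)(F)F>>CC(=O)[C:6]1=[N:8][O:1][C@H:4](C(F)(F)F)[C@H:2]1C`.

Which atoms does each partner bring? The nitrile oxide `CC(=O)[C:6]#[N+:8][O-:1]` brings a chain of three. C6 carries the acetyl group and is triple-bonded to N8, N8 bears a formal positive charge, and O1, at the end of the chain, bears a formal negative charge. The alkene `C/[CH:2]=[CH:4]/C(F)(F)F` brings the other two atoms. C2 carries the methyl group, C4 carries the trifluoromethyl group, and these two groups stand trans across the C2-C4 double bond as drawn.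

Which ends of the two partners meet? The product `CC(=O)[C:6]1=[N:8][O:1][C@H:4](C(F)(F)F)[C@H:2]1C` answers that from its connections alone. C6 is joined to C2, and O1 is joined to C4. The carbon end of the chain thus meets the carbon with the methyl group, and the oxygen end meets the carbon with the trifluoromethyl group.

What happens to the bonds already there? C6-N8 drops to a double bond and C2-C4 drops to a single bond, while N8-O1 is drawn single on both sides. N8 and O1 bear no formal charge in the drawn product.

What does the product look like as a whole? It holds a ring of five atoms, with the acetyl group on C6, the methyl group on C2 and the trifluoromethyl group on C4. C2 and C4 each keep one hydrogen and are stereocentres as drawn. The product holds every atom of both partners.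

How high is the barrier of this step?

Each number in a solvent rests on single points at the gas-phase geometries, in electronic energy at B3LYP-D3(BJ)/def2-SVP, and is set against the gas phase; the barrier is counted from the complex of the two partners; up to 0.5 kcal/mol counts as about the same.

The calculation arrives at a barrier of 15.5 kcal/mol in the gas phase.

The conductor-like model lowers the barrier by 1.2 kcal/mol in acetonitrile and lowers it by 0.6 kcal/mol in toluene.

SMD lowers the barrier by 0.9 kcal/mol in acetonitrile and lowers it by 0.1 kcal/mol in toluene: the second counts as about the same as in the gas phase.

The conductor-like model and SMD lie within 0.5 kcal/mol of each other in the barrier, for each solvent.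

Charges are IAO charges.

The labelled atoms are C6, N8 and O1 of the nitrile oxide and C2 and C4 of the alkene: C6-C2 and O1-C4 form, C6-N8 drops to a double bond, C2-C4 drops to a single bond, and N8-O1 is drawn single on both sides.

At the transition state the labelled atoms bear 0.23 e less charge, signs aside, than at the reactant end of the path.

Take 100 steps computed alike whose labelled atoms bear over 0.10 e less charge, signs aside, at the transition state: acetonitrile in the conductor-like model lowers the barrier in 31 of them, leaves it about the same in 37 and raises it in 32; this step is among the 31 with the lower barrier; in SMD acetonitrile lowers this step's barrier.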